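Here is the problem as it is set. We are given the step `C=[C:7]=[C:1](O)[C:2](N)(N)[CH3:4]>>C=[C:7]([C:1](O)=[C:2](N)N)[CH3:4]`, in which a methyl group changes its place on a carbon chain. The convention is this: unless something else is named, an energy here is an electronic energy at B3LYP-D3/TZVP in the gas phase, and a barrier is counted from the reactant as the data set optimised it on its own. The RGD1 data set reports no path followed from this saddle point at a DFT level; it assigned the saddle point to this reaction with a trained classifier; the energies, at B3LYP-D3/TZVP, are the set's own, and the bond orders and charges are ours, at B3LYP-D3(BJ)/def2-SVP on the set's geometries. The data set lists this step in the opposite direction: the side told here as the reactant is the one that it lists as the product, and the barrier told here is counted from the data set's own energies of the saddle point and of that side. We are asked two things: how high is the barrier, and where between the two sides does the transition state stand?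

Let us read the structures. The reactant `C=[C:7]=[C:1](O)[C:2](N)(N)[CH3:4]` has an allene whose middle carbon is C7. Next to it comes C1, which bears the hydroxyl group. C1 is bonded to C2, a saturated carbon with two amino groups and the methyl carbon C4. In the product `C=[C:7]([C:1](O)=[C:2](N)N)[CH3:4]` the methyl carbon is bonded to C7. So C4-C2 breaks and C4-C7 forms. C1-C7 drops to a single bond, and C1-C2 rises to a double bond. The reacting atoms C4, C2, C1 and C7 make a ring of four atoms at the saddle point.

What would we expect without a computer? The forecaster pictured one shift of the methyl carbon, which it thought to be weakly bound to both carbons at once. It reasoned that the overlap with both could not be good, so the climb should be hard. It argued that the two amino groups would support positive charge on C2, and it thought that this should soften the climb. The forecaster judged the product to be the more stable side, so it expected the breaking bond to be less stretched than in a symmetric shift and the forming bond to be somewhat the longer of the two.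

Now the energies. For the climb the calculation gives a barrier of 71.8 kcal/mol in electronic energy at B3LYP-D3/TZVP in the gas phase (above the reactant as the data set optimised it on its own). On the height: the blind forecast of 46.0 kcal/mol for the barrier in electronic energy at B3LYP-D3/TZVP in the gas phase (above the reactant as the data set optimised it on its own) was 25.8 kcal/mol too low. Between the two sides the calculation gives a reaction energy in electronic energy at B3LYP-D3/TZVP in the gas phase (between the molecules of the two sides, each as the data set optimised it on its own) that comes to -20.6 kcal/mol. For the way back we have a 92.4 kcal/mol reverse barrier in electronic energy at B3LYP-D3/TZVP in the gas phase (above the product as the data set optimised it on its own).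

Next, how does the four-membered ring look at the saddle point? The geometry shows 2.33 Å for C4-C2 and 2.17 Å for C4-C7 at the transition state. On the breaking bond: the forecast of 2.10 Å for C4-C2 was 0.23 Å too short. On the forming bond: the forecast of 2.20 Å for C4-C7 was 0.03 Å too long, which counts as a hit.

Distances alone do not tell us how much bonding is there, so we turn to bond orders, with a word on what they are: the bond orders are of Wiberg's kind, in the IAO basis and the charges are IAO charges, at B3LYP-D3(BJ)/def2-SVP on the data set's geometries. The methyl carbon has a C4-C2 bond order of 0.31 at the transition state and a C4-C7 bond order of 0.43. The chain beneath it shows a C1-C7 bond order of 1.61 and a C1-C2 bond order of 1.09. On how far each has come: C4-C2 stands at 69% of its change in bond order, and C4-C7 stands at 42% of its change in bond order. At the transition state, C4-C7 is less advanced than C4-C2.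

What about the polar picture? The charges give C4 with a charge of -0.52 e at the transition state and C2 with a charge of 0.26 e.

That leaves the second question, the position of the saddle point. On the average of the two bonds: the two forming and breaking bonds have made 56% of their change in bond order on average.

The answer: a barrier of 71.8 kcal/mol in electronic energy at B3LYP-D3/TZVP in the gas phase (above the reactant as the data set optimised it on its own); a central transition state.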